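`C[C:9]1(C)[O:5][CH:2]=[C:6]1C(=O)C(F)(F)F`

A: Two rings, one change: the group on C6 is trifluoroacetyl in one member and 4-chlorophenyl in the other. The trifluoroacetyl member is `C[C:9]1(C)[O:5][CH:2]=[C:6]1C(=O)C(F)(F)F`, and the 4-chlorophenyl member is `C[C:9]1(C)[O:5][CH:2]=[C:6]1c1ccc(Cl)cc1`. Everything else in the two drawings is alike.

B: What happens to the ring in this step?

A: It opens, drawn here for the trifluoroacetyl member: `C[C:9]1(C)[O:5][CH:2]=[C:6]1C(=O)C(F)(F)F>>C[C:9](C)=[C:6](C(=O)C(F)(F)F)[CH:2]=[O:5]`. O5-C9 breaks. O5-C2 rises to a double bond, C6-C9 rises to a double bond, and C2-C6 drops to a single bond. The 4-chlorophenyl member goes through the same change of bonds, with its own group on C6.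

B: Where does the varied group stand relative to those bonds?

A: It is attached directly to C6, an atom whose two ring bonds both change. C6 is bonded to C9, and C9 is one end of the bond that breaks.

B: Then the open questions are plain. What does swapping that group do to the barrier? What differs at the transition state? Where does each step end?

A: Energies come from the calculation. Unless something else is named, an energy here is an electronic energy at ωB97M-V/def2-TZVP on geometries from B3LYP-D3(BJ)/def2-SVP in the gas phase, and a barrier is counted from the reactant at its lowest located minimum. For this pair, going from the trifluoroacetyl member to the 4-chlorophenyl member raises the barrier in electronic energy above the reactant at its lowest located minimum at ωB97M-V/def2-TZVP//B3LYP-D3(BJ)/def2-SVP in the gas phase by 5.8 kcal/mol, from 22.4 kcal/mol to 28.2 kcal/mol.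

B: Now each transition state. The group stands next to C9. The bond to ask about is O5-C9. How far has it come in each member?

A: By bond order is meant the Wiberg bond order in the IAO basis, by charge the IAO charge, at B3LYP-D3(BJ)/def2-SVP. For the breaking bond, O5-C9 has covered 64% of the way to its product bond order at the transition state of the trifluoroacetyl member, while O5-C9 has covered 59% of the way to its product bond order at the transition state of the 4-chlorophenyl member.

B: And where does each transition state sit along the path as a whole?

A: Taken in turn, the transition state of the trifluoroacetyl member is late, and the transition state of the 4-chlorophenyl member is central.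

B: What charges stand on the two ends of the breaking bond?

A: At the oxygen end, the charge on O5 at the transition state of the trifluoroacetyl member, -0.43 e, is more positive than that at the transition state of the 4-chlorophenyl member, -0.46 e. At the carbon end, the charge on C9 at the transition state of the 4-chlorophenyl member, 0.27 e, is more negative than that at the transition state of the trifluoroacetyl member, 0.32 e.

B: The product has O5 doubly bonded to C2 and C6 doubly bonded to C9, with the varied group still on C6. Where does each step end in energy?

A: At the end of the step, the reaction energy in electronic energy between the reactant and the product, each at its lowest located minimum at ωB97M-V/def2-TZVP//B3LYP-D3(BJ)/def2-SVP in the gas phase for the trifluoroacetyl member, -10.4 kcal/mol, is higher than that for the 4-chlorophenyl member, -16.6 kcal/mol.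

B: Is there a second pair of barriers to set beside the first?

A: Beside those, the barrier in electronic energy above the reactant at its lowest located minimum at B3LYP-D3(BJ)/def2-SVP in the gas phase for the trifluoroacetyl member, 18.9 kcal/mol, is lower than that for the 4-chlorophenyl member, 24.5 kcal/mol.

B: Does the charge on C9 at the transition state go along with the barrier in this pair?

A: In this pair the lower barrier in electronic energy above the reactant at its lowest located minimum at ωB97M-V/def2-TZVP//B3LYP-D3(BJ)/def2-SVP in the gas phase goes with the more positive charge on C9 at the transition state.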